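`Cl[C:5]([CH:3]=[CH2:6])=[CH2:8].c1coc(C[CH:4]=[O:9])c1`

What happens to the barrier and to the transition state of this ring formation when the halogen on C5 of the diene is chlorine in one member and bromine in the other?

The chloro member runs as `Cl[C:5]([CH:3]=[CH2:6])=[CH2:8].c1coc(C[CH:4]=[O:9])c1>>Cl[C:5]1=[CH:3][CH2:6][C@@H:4](Cc2ccco2)[O:9][CH2:8]1`, the bromo member as `Br[C:5]([CH:3]=[CH2:6])=[CH2:8].c1coc(C[CH:4]=[O:9])c1>>Br[C:5]1=[CH:3][CH2:6][C@@H:4](Cc2ccco2)[O:9][CH2:8]1`. In both, the aldehyde `[O:9]=[CH:4]Cc1ccco1` meets the diene through two new bonds: C6-C4 forms between a terminal carbon of the diene and the aldehyde carbon, and C8-O9 forms between the other terminal carbon and the aldehyde oxygen. The ring of the product holds six atoms: C5, C3, C6, C4, O9 and C8. In that ring C3-C5 rises to a double bond, while C6-C3, C5-C8 and C4-O9 each drop to a single bond.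

The two members differ in this halogen and in nothing else. It sits on C5, an atom that neither gains nor loses a bond. C5 is bonded directly to C8, one end of the forming C8-O9, and it stands two bonds from C6, through C3. How high is the barrier in each member? Does the exchange reach C8-O9, right beside the halogen? Does it reach C6-C4, further off? And where does the step end?

Energies come in here: here the level is ωB97M-V/def2-TZVP//B3LYP-D3(BJ)/def2-SVP in the gas phase, energies are told in electronic energy and a barrier is measured from the separated molecules, save where something else is named. Each member's transition state is the exo one; the endo paths are not compared here. On the barrier itself, going from the bromo member to the chloro member raises the barrier in electronic energy above the separated molecules at ωB97M-V/def2-TZVP//B3LYP-D3(BJ)/def2-SVP in the gas phase by 1.4 kcal/mol, from 25.5 kcal/mol to 26.9 kcal/mol.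

Now the two transition states, side by side. For this comparison, by bond order is meant the Wiberg bond order in the IAO basis, by charge the IAO charge, at B3LYP-D3(BJ)/def2-SVP. The bond beside the halogen is the natural place to begin: how long is C8-O9 in each member, and what charges do C8 and O9 carry? The same questions then go to C6-C4 and to the atoms C6 and C4. In the optimised structures, the two members are about the same in the C6-C4 distance, the C8-O9 distance, the charge on C6, the charge on C8, the charge on C4 and the charge on O9, all at the transition state. Along the reaction path, the transition state is central in both members.

The end of the step is the remaining point. For the two products, the reaction energy in electronic energy between the separate, relaxed molecules of the two sides at ωB97M-V/def2-TZVP//B3LYP-D3(BJ)/def2-SVP in the gas phase for the bromo member, -30.7 kcal/mol, and that for the chloro member, -29.9 kcal/mol, are about the same. For the pair of barriers at the level of the geometries, the barrier in electronic energy above the separated molecules at B3LYP-D3(BJ)/def2-SVP in the gas phase for the chloro member, 22.1 kcal/mol, is higher than that for the bromo member, 20.1 kcal/mol.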